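`COC(=O)C[C:3]#[N+:2][S-:8].c1cc([C:7]#[CH:4])co1>>COC(=O)C[c:3]1[n:2][s:8][c:7](-c2ccoc2)[cH:4]1`

`COC(=O)C[C:3]#[N+:2][S-:8].c1ccc([C:7]#[CH:4])nc1>>COC(=O)C[c:3]1[n:2][s:8][c:7](-c2ccccn2)[cH:4]1`

Read from left to right, both reactions drawn here are of one class: each is a 1,3-dipolar cycloaddition of a nitrile sulfide to an alkyne.

The same nitrile sulfide enters both the 3-furyl member and the 2-pyridyl member: C3 is triple-bonded to N2, N2 is singly bonded to S8, and N2 bears the formal positive charge and S8 the formal negative charge. A methylene group joins C3 to a methyl ester group. The partner in each member is a terminal alkyne, with C4 carrying a hydrogen and C7 carrying a ring substituent. Two bonds form, in the same way in both members: C3-C4 and S8-C7. No bond breaks as drawn. N2 and S8 stay bonded, and C3-N2 and C4-C7, triple in the reactants, remain as bonds within the new ring, which runs through C3, N2, S8, C7 and C4. The one group that is changed is the group on C7, an atom that gains a bond to S8. In the 3-furyl member it is a furan ring, attached through a ring carbon with one carbon between it and the ring oxygen. In the 2-pyridyl member it is a pyridine ring, attached through the ring carbon bonded directly to the ring nitrogen. Each product is an uncharged isothiazole, a ring of five atoms with sulfur and nitrogen bonded to each other, carrying the ester-bearing methylene on the carbon bonded to nitrogen and the furan or pyridine ring on the carbon bonded to sulfur.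

No structure is optimised anew for either level: the geometries are those of B3LYP-D3(BJ)/def2-SVP; the kind of energy and the medium stay the same throughout: electronic energy, in the gas phase; no lower barrier is named where the two lie within 1.0 kcal/mol; either member's barrier starts from the separated molecules. The 3-furyl member's barrier stands at 5.2 kcal/mol and the 2-pyridyl member's at 3.2 kcal/mol at B3LYP-D3(BJ)/def2-SVP, a gap of 2.0 kcal/mol with the 2-pyridyl member as the lower. At B3LYP-D3(BJ)/def2-TZVP the barrier is 8.1 kcal/mol for the 3-furyl member and 7.1 kcal/mol for the 2-pyridyl member; the gap, 1.0 kcal/mol, is too close to call. Going from B3LYP-D3(BJ)/def2-SVP to B3LYP-D3(BJ)/def2-TZVP, the barrier of the 3-furyl member moves by +2.9 kcal/mol, that of the 2-pyridyl member by +3.9 kcal/mol: the gap (the 2-pyridyl member's barrier less the 3-furyl member's) goes from -2.0 kcal/mol to -1.0 kcal/mol and so moves by 1.0 kcal/mol. Among 312 counted pairs that 247 reactions of the class form, barriers move by 2.2 kcal/mol in the median, gaps by 0.2 kcal/mol, each taken without its sign; in eight of ten pairs the gap moves by 0.6 kcal/mol at most; among the 99 pairs with a called gap at B3LYP-D3(BJ)/def2-SVP the order is the same at B3LYP-D3(BJ)/def2-TZVP for 81, the other way round for none and too close to call for 18; this pair is among those counted. Should a further pair of this class come up, the gap at B3LYP-D3(BJ)/def2-SVP stands for the gap at B3LYP-D3(BJ)/def2-TZVP, give or take 0.6 kcal/mol in eight cases of ten; a barrier by itself moves by 2.2 kcal/mol in the median, at least twice as far as a gap (0.2 kcal/mol); none of these numbers says how accurate either level is. Worked on this pair: a move of 1.0 kcal/mol, beyond the 0.6 kcal/mol that eight of ten keep; the 2-pyridyl member has the lower barrier at B3LYP-D3(BJ)/def2-SVP; at B3LYP-D3(BJ)/def2-TZVP the two are too close to call.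

How often such an estimate holds was counted on some computed cases of the class; for further cases it may hold less often.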